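In `COC(=O)O[C:9]1=[C:4](OC)[CH2:2][O:6][C:7](=O)[CH2:1]1>>COC(=O)O[C:9]([C:4](OC)=[CH2:2])=[CH2:1].O=[C:7]=[O:6]`, a methyl carbonate group sits on C9 and a methoxy group sits on C4, and these two carbons share the ring's one carbon-carbon double bond. Each of them has a methylene neighbour in the ring: C1 is bonded to C9, and C2 is bonded to C4. C2 also carries the ring oxygen O6, and C1 also carries the carbonyl carbon C7.

The step drawn here, read from left to right, is a retro-hetero-Diels-Alder loss of carbon dioxide from a 3,6-dihydro-2-pyranone to a diene.

The reactant has a six-membered ring of five carbons and one oxygen. C7 holds O6 and a carbonyl oxygen outside the ring, and this stretch of the ring is a cyclic ester. The methyl carbonate group is attached to C9 through an oxygen, and the methoxy group is attached to C4 through its oxygen. Both groups stay on those same carbons, with each of their own bonds as drawn in the reactant.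

Two bonds break, and both are ring bonds: C1-C7 and C2-O6. The ring opens at these two places and falls into two fragments. One fragment is C7 with its two oxygens. O6-C7 rises to a double bond, and this fragment leaves as carbon dioxide, the second product. In the other fragment, C1-C9 rises to a double bond, C4-C2 rises to a double bond, and C9-C4 drops to a single bond. This gives an open-chain diene with methylene ends at C1 and C2. No pair of atoms that stood apart in the reactant becomes bonded, and no hydrogen changes place.

Barriers from the reactant at its lowest located minimum, in electronic energy, in the gas phase, on geometries optimised at B3LYP-D3(BJ)/def2-SVP. 40.9 kcal/mol at B3LYP-D3(BJ)/def2-SVP, 46.9 kcal/mol at ωB97M-V/def2-TZVP: this step's barrier moves by +6.0 kcal/mol between the two. For that change the class's median is +5.8 kcal/mol over 476 steps computed alike; eight of ten lie between +4.9 kcal/mol and +7.3 kcal/mol; this step lies inside that span. The barrier at B3LYP-D3(BJ)/def2-SVP with the class's median added came within 1.5 kcal/mol of the barrier at ωB97M-V/def2-TZVP in eight of ten or more of these steps: allow for as much on a next step of the class. For this step too the sum came within the allowance: 46.7 kcal/mol, 0.2 kcal/mol from its barrier at ωB97M-V/def2-TZVP.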